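In `CC(C)(C)C(=O)[C@@H]1C[C@@H:6]2[CH:2]=[CH:8][C@H:1]1[N:3]=[N:5]2>>CC(C)(C)C(=O)[C@@H]1C[CH:6]=[CH:2][CH:8]=[CH:1]1.[N:5]#[N:3]`, the bonds that have to break are C6-N5 and N3-C1. Both belong to the reactant, a ketone built on a six-membered carbon ring of C1, C8, C2, C6, an unlabelled methylene carbon and an unlabelled methine carbon. A link of two nitrogen atoms spans this ring: N3 sits on C1, N5 sits on C6, and a double bond joins N3 to N5. C8 and C2 are the alkene carbons of the ring, and each bears one hydrogen. C1 and C6 each bear one hydrogen as well. The methylene carbon stands next to C6. The methine carbon stands next to C1 and carries the carbonyl carbon of the ketone, whose other substituent is a tert-butyl group. Cut off from the ring, N3 and N5 leave as dinitrogen, and N5-N3 rises to a triple bond. In the ring, C8-C2 drops to a single bond, while C6-C2 and C1-C8 each rise to a double bond. The new ring is a conjugated diene, and C1 and C6 now bear no nitrogen. A card (a summary in numbers, counted over reactions of one class) of this reaction's class rests on 49 reactions that we have computed ourselves; each is, as drawn, a retro-Diels-Alder loss of dinitrogen from the bridged adduct of an azine and an alkene or allene; without exception they start from the adduct of 3-methyl-1,2,4,5-tetrazine, pyridazine or a 1,2,4-triazine, and a monosubstituted alkene, an (E)-1,2-disubstituted alkene, a 1,1-disubstituted or trisubstituted alkene, or a cyclopropene; in all they have 14 to 17 non-hydrogen atoms. The setting: electronic energy, ωB97M-V/def2-TZVP//B3LYP-D3(BJ)/def2-SVP, the gas phase; a barrier is measured from the minimum at the reactant end of the path. The card's barriers have a median of 11.2 kcal/mol; eight of ten lie between 9.3 kcal/mol and 12.3 kcal/mol. Tried on its own members, each left out in turn, the median of the others misses the calculated barrier by 1.3 kcal/mol on the mean; 88% of these estimates lie within two kcal/mol. Estimated from the other members alone, this reaction's barrier is 11.2 kcal/mol. Computed, this reaction's barrier comes to 10.1 kcal/mol. Held against the range that eight in ten of the card's barriers fill, this barrier lies inside it. The estimate is 1.1 kcal/mol too high; this miss is about as large as the card's mean error, 1.3 kcal/mol. The card tells the two breaking bonds by their length: in each of its reactions the shorter one and the longer one; at the saddle point, for the shorter breaking bond (C6-N5 here) eight of ten of the card's reactions have 1.77 Å to 1.82 Å, the card estimates 1.80 Å, and the calculation gives 1.80 Å; for the longer breaking bond (N3-C1 here) eight of ten of the card's reactions have 1.81 Å to 1.86 Å, the card estimates 1.83 Å, and the calculation gives 1.84 Å.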